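The forecaster could see the structures, the bonds that change, the level and the medium, and it could see no number of the calculation. The reaction as drawn is `N1N(C(/C(C=1c1ccccc1)=C\N[C@H]([C@@](OCC(F)(F)F)([NH+:8]1CCCC1)[O-:4])CCSC)=O)c1ccccc1.c1[nH:6][c:7](=[O:2])ccc1>>C1(/C(C(=NN1c1ccccc1)c1ccccc1)=C\N[C@H]([C@](OCC(F)(F)F)([OH:4])[N:8]1CCCC1)CCSC)=O.[OH:2][c:7]1cccc[n:6]1`. In kind, the step is a proton relay by way of 2-pyridone that turns a zwitterionic tetrahedral adduct into the neutral one. The substrate carries a formal negative charge on O4 and a formal positive charge on N8, and both atoms are bound to one carbon that also bears the trifluoroethoxy group. N8 holds H8. The pyridone holds H6 on N6, and O2 is doubly bonded to C7. Across the arrow, O4-H6 and H8-O2 form, N8-H8 and N6-H6 break, and O2-C7 falls to a single bond.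

The forecaster reasoned that the separated charges on O4 and N8 would be poorly stabilised in the gas phase. It reasoned that neutralising them would release much energy, more than enough to pay for what it mistook for the less favourable tautomer of the shuttle; in the gas phase the hydroxypyridine is in fact slightly more stable than the pyridone. It expected a strongly downhill step, and it inferred a barrier held down by that release. The forecaster pictured both protons on short bridges in a cyclic array, and it expected little heavy-atom reorganisation. The forecaster thought that the trifluoroethoxy group and the neighbouring ammonium would temper the basicity of O4, and it concluded that some barrier should remain. The forecaster reasoned that H6 should move to O4 first, since that would relieve the concentrated negative charge and O2 would gain basicity only once N6 lost its proton. At the saddle point H6 should lie beyond the midpoint and nearer O4. N6-H6 should be stretched well beyond its normal length, and O4-H6 should be only slightly longer than a normal hydroxyl bond.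

The structures and energies were obtained with OrbMol v2, which is a neural network potential. The zero is the minimum on the reactant side, with gas-phase electronic energy; in that minimum the molecules lie together as a single complex. For this proton relay the computation gives a barrier of 5.8 kcal/mol. The blind forecast of 3.0 kcal/mol for the barrier turned out 2.8 kcal/mol too low. For the step as a whole, the computed energy is a reaction energy of 1.6 kcal/mol, between the path's two minima, where the products lie together as one complex. At this level and between these minima, the guess of a strongly downhill step did not hold. One arrangement and conformer of the partners was followed, and a lower one is not ruled out.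

Now the geometry, beginning around H8. The reactant shows N8-H8 at 1.04 Å at the reactant end, and the saddle point shows N8-H8 measuring 1.10 Å at the saddle. On the pyridone side of that proton, the saddle point has H8-O2 at 1.46 Å at the saddle point, and the product has an H8-O2 length of 1.01 Å at the end of the path. Wiberg bond orders were computed with GFN2-xTB. The optimised saddle point carries N8-H8 with a bond order of 0.69 at the saddle and H8-O2 with a bond order of 0.21. In the same picture the pyridone ring has O2-C7 with a bond order of 1.37. Around H6, the saddle point has O4-H6 with a bond order of 0.51 and N6-H6 with a bond order of 0.35.

The lengths around H6 remain. The product has O4-H6 measuring 1.00 Å at the product end of the path, and the saddle point has O4-H6 at 1.14 Å at the saddle point. The forecast of 1.13 Å for O4-H6 came out 0.01 Å too short. On the ring side of that proton, the reactant has N6-H6 measuring 1.05 Å at the reactant end, and the saddle point has N6-H6 measuring 1.37 Å at the saddle. The forecast of 1.38 Å for N6-H6 was 0.01 Å too long. The potential was trained to match ωB97M-V in def2-TZVPD. To match DFT on like steps, the energy of the saddle point was lowered by three tenths of a kcal/mol. The electronic energies include no zero-point energy, and a hydrogen moves in this step.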